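`O=CC1N[CH2:4][CH2:8][NH:1]1`

Which bonds change when this ring comes open, and what does its barrier come to when the calculation is done in two ways?

Look first at the groups in the drawing, where N1 sits next to a ring carbon that carries a formyl group: `O=CC1N[CH2:4][CH2:8][NH:1]1>>[H]/[C-:8]=[NH+:1]/C(C=O)N[CH3:4]`. A class here gathers steps in which the same bonds change; in this step a carbon-hydrogen bond forms, a carbon-carbon bond breaks, a carbon-hydrogen bond breaks and a carbon-nitrogen single bond becomes a double bond; its fellow members are steps that start from one molecule, from two public data sets, recomputed here. Of a structure only the changing bonds, and which of them have an atom in common, decide on membership; 10 non-hydrogen atoms is the largest member's size.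

The reactant is a saturated five-membered ring of three carbons and two nitrogens. The carbon between the two nitrogens bears the formyl group and one hydrogen, and each nitrogen bears one hydrogen. C4 and C8 are the two methylene carbons of the ring, bonded to each other, with C8 on N1 and C4 on the other nitrogen. C8 carries H8 and one further hydrogen.

In this step the C8-C4 bond breaks, and that opens the ring. The C8-H8 bond breaks and the new C4-H8 bond forms, between the two carbons that were bonded in the reactant. The C8-N1 bond rises to a double bond. The product is an open chain: C4 is now a methyl group on its nitrogen, C8 bears one hydrogen and a formal negative charge, and N1 bears a formal positive charge.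

The geometries come from B3LYP-D3(BJ)/def2-SVP; the barriers, electronic energies in the gas phase, count from the minimum at the reactant end of the path. This step's barrier reads 72.7 kcal/mol at B3LYP/def2-SVP and 72.1 kcal/mol at B3LYP-D3(BJ)/def2-SVP, a move by -0.6 kcal/mol. Its class, 94 steps computed alike, has a median of 0.0 kcal/mol for that change, with eight of ten from -0.5 kcal/mol to +0.4 kcal/mol: this step lies under the lower end of that span. A small median move, 0.0 kcal/mol: the allowance is what to mind; for a next step computed alike expect the barrier at B3LYP-D3(BJ)/def2-SVP within 0.5 kcal/mol of its barrier at B3LYP/def2-SVP plus the class's median: of the steps counted, eight of ten or more bear that out. With nothing added this step's barriers at B3LYP/def2-SVP and at B3LYP-D3(BJ)/def2-SVP lie 0.6 kcal/mol apart; with the median added the sum reads 72.7 kcal/mol and misses by 0.6 kcal/mol: outside the allowance. This step belongs to the 94 steps counted. With the geometries unchanged, a better level, ωB97M-V/def2-TZVP, gives this step a barrier of 80.9 kcal/mol.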